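`[CH:3]#[N+:7][NH-:4].COC(OC)/[CH:9]=[CH:5]\C`

Five atoms make up the ring in which the bonds change: C3, N7 and N4 of the three-atom chain, and C9 and C5 of the carbon-carbon double bond. The step is drawn as `[CH:3]#[N+:7][NH-:4].COC(OC)/[CH:9]=[CH:5]\C>>COC(OC)[C@@H:9]1[CH:3]=[N:7][NH:4][C@@H:5]1C`. The step drawn here, read from left to right, is a 1,3-dipolar cycloaddition of a nitrile imine to an alkene.

In the chain `[CH:3]#[N+:7][NH-:4]`, C3 carries one hydrogen and is drawn with a triple bond to N7, which bears the positive charge, while N4 bears one hydrogen and the negative charge. In the partner `C/[CH:5]=[CH:9]\C(OC)OC`, C9 carries the carbon with two methoxy groups and C5 carries a methyl group. C3-C9 forms and N4-C5 forms, so the five atoms close into a ring. C9-C5 drops to a single bond, and C3-N7 is drawn as a double bond in the product.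

How high does this saddle point stand over the two molecules? And what number does it carry in each kind of energy? Throughout, energies are given in electronic energy at ωB97M-V/def2-TZVP//B3LYP-D3(BJ)/def2-SVP in the gas phase and a barrier is counted from the separated molecules, unless something else is named.

For the bare electronic energy, the calculation finds a 6.8 kcal/mol barrier above the separated molecules, in electronic energy at ωB97M-V/def2-TZVP//B3LYP-D3(BJ)/def2-SVP in the gas phase. Zero-point energy is the first term to enter, and the saddle point then carries an 8.1 kcal/mol barrier above the separated molecules, in electronic energy with zero-point energy at ωB97M-V/def2-TZVP//B3LYP-D3(BJ)/def2-SVP in the gas phase. Enthalpy comes next, with a 7.4 kcal/mol barrier above the separated molecules, in enthalpy at ωB97M-V/def2-TZVP//B3LYP-D3(BJ)/def2-SVP in the gas phase. For this change of kind, the barrier, counted from the separated molecules, moves by 0.6 kcal/mol when enthalpy takes the place of electronic energy at B3LYP-D3(BJ)/def2-SVP in the gas phase: the two values count as about the same.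

The quantity that enters the exponent of the rate constant is the difference between the saddle point and the reactants in their chosen standard state, each with all its thermal terms at the given temperature.

The harmonic treatment of the vibrations yields a 20.0 kcal/mol barrier above the separated molecules, in free energy (harmonic, 1 atm) at ωB97M-V/def2-TZVP//B3LYP-D3(BJ)/def2-SVP in the gas phase. For this step of the comparison, the barrier, counted from the separated molecules, rises by 13.2 kcal/mol when free energy (harmonic, 1 atm) takes the place of electronic energy at B3LYP-D3(BJ)/def2-SVP in the gas phase. The treatment of the low modes comes next, and the saddle point now carries a 20.2 kcal/mol barrier above the separated molecules, in free energy (low modes after Grimme, 1 atm) at ωB97M-V/def2-TZVP//B3LYP-D3(BJ)/def2-SVP in the gas phase.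

What remains is the standard state. The harmonic treatment then stands at an 18.1 kcal/mol barrier above the separated molecules, in free energy (harmonic, 1 M) at ωB97M-V/def2-TZVP//B3LYP-D3(BJ)/def2-SVP in the gas phase. With both the low-mode treatment and this standard state, the calculation arrives at an 18.3 kcal/mol barrier above the separated molecules, in free energy (low modes after Grimme, 1 M) at ωB97M-V/def2-TZVP//B3LYP-D3(BJ)/def2-SVP in the gas phase. On that last footing, the barrier, counted from the separated molecules, rises by 11.5 kcal/mol when free energy (low modes after Grimme, 1 M) takes the place of electronic energy at B3LYP-D3(BJ)/def2-SVP in the gas phase.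

Where does the step lead? The path has a -56.4 kcal/mol reaction energy between the minima at the two ends of the path, in electronic energy at B3LYP-D3(BJ)/def2-SVP in the gas phase. The step shows a -63.7 kcal/mol reaction energy between the minima at the two ends of the path, in electronic energy at ωB97M-V/def2-TZVP//B3LYP-D3(BJ)/def2-SVP in the gas phase.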